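The bonds to be made and broken are read off the labels of `CC(C)/[CH:6]=[S+:3]/[O-:1].Fc1ccc([C:5]#[CH:4])cc1>>CC(C)[C@H:6]1[S:3][O:1][C:5](c2ccc(F)cc2)=[CH:4]1`. The step drawn here, read from left to right, is a 1,3-dipolar cycloaddition of a sulfine (a thiocarbonyl oxide) to an alkyne.

Two bonds form, C6-C4 and O1-C5. Of the bonds already present, none breaks. C6-S3, a double bond in the sulfine, drops to a single bond. C4-C5, a triple bond in the alkyne, drops to a double bond. S3-O1 is drawn as a single bond on both sides of the arrow.

The sulfine `CC(C)/[CH:6]=[S+:3]/[O-:1]` is a chain of three atoms, C6, S3 and O1, drawn with a positive formal charge on S3 and a negative formal charge on O1. C6 carries one hydrogen and an isopropyl group. The alkyne `[CH:4]#[C:5]c1ccc(F)cc1` is terminal: C4 carries one hydrogen, and C5 carries a phenyl ring with fluorine para to the alkyne. The two ends of the chain are the atoms that gain a new partner: C6 is joined to the terminal carbon C4, and O1 to the aryl-bearing carbon C5.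

The product `CC(C)[C@@H:6]1[CH:4]=[C:5](c2ccc(F)cc2)[O:1][S:3]1` is a neutral five-membered ring made up of C6, S3, O1, C5 and C4, with no formal charges drawn. C6 is now a stereocentre with a defined configuration as drawn, bearing its hydrogen and the isopropyl group within the ring. C5 bears the fluorophenyl group and O1, and C4 keeps its hydrogen.

Barriers from the separated molecules, in electronic energy, in the gas phase, on geometries optimised at B3LYP-D3(BJ)/def2-SVP. At B3LYP-D3(BJ)/def2-SVP this step's barrier is 9.3 kcal/mol, at B3LYP-D3(BJ)/def2-TZVP 16.8 kcal/mol: a move by +7.5 kcal/mol. In its class, 511 steps computed alike, the same change comes to +8.2 kcal/mol in the median and to between +6.9 kcal/mol and +9.8 kcal/mol in eight of ten: this step lies inside that span. A next step of this class computed alike: its barrier at B3LYP-D3(BJ)/def2-SVP plus the class's median, give or take 1.6 kcal/mol, is what to expect at B3LYP-D3(BJ)/def2-TZVP: it held in eight of ten or more of these steps. For this step the sum is 17.5 kcal/mol and the barrier at B3LYP-D3(BJ)/def2-TZVP 16.8 kcal/mol: 0.7 kcal/mol apart, within the allowance.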